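`C[C@@H]1[C@@H](CO)[C@@H:8]2[CH:2]=[N:1][C@H:6]1[N:7]=[N:5]2>>C[C@@H]1[C@@H](CO)[CH:8]=[CH:2][N:1]=[CH:6]1.[N:5]#[N:7]`

`C[C@@H]1[C@@H](C=O)[C@@H:8]2[CH:2]=[N:1][C@H:6]1[N:7]=[N:5]2>>C[C@@H]1[C@@H](C=O)[CH:8]=[CH:2][N:1]=[CH:6]1.[N:5]#[N:7]`

The two reactions drawn here belong to one class: read from left to right, each is a retro-Diels-Alder loss of dinitrogen from the bridged adduct of an azine and an alkene or allene.

One group separates the two structures: the hydroxymethyl member carries a hydroxymethyl group on a ring carbon, and the formyl member carries a formyl group on that same carbon. The rest of the drawing is common to both. Each starting molecule is a bridged bicycle with C8 and C6 as its bridgehead carbons. Three bridges run between them: C2 and N1 joined by a double bond, N5 and N7 joined by a double bond, and a pair of saturated carbons. One of that pair is bonded to C8 and bears the changed group; the other is bonded to C6 and bears a methyl group. The carbon with the changed group is itself outside the bond changes, as the neighbour of C8. In both reactions C8-N5 and N7-C6 break, and no bond forms between separate atoms. C8-C2 rises to a double bond, C6-N1 rises to a double bond, N5-N7 rises to a triple bond, and N1-C2 drops to a single bond. One product is dinitrogen, made of N5 and N7. The other is a six-membered ring with one nitrogen atom, and it keeps the methyl group and the changed group on its two saturated carbons.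

The barriers are given in electronic energy, all of them at B3LYP-D3(BJ)/def2-SVP; two barriers that lie 1.0 kcal/mol or less apart count as too close to call; both members' barriers are counted from the reactant at its lowest located minimum; one set of geometries, from the gas phase, serves both media. The hydroxymethyl member comes to a barrier of 9.5 kcal/mol in the gas phase, the formyl member to one of 7.4 kcal/mol; the gap is 2.1 kcal/mol, and the lower barrier is the formyl member's. In a conductor-like polarizable continuum model of toluene the barrier is 10.4 kcal/mol for the hydroxymethyl member and 8.5 kcal/mol for the formyl member; between the two lies a gap of 1.9 kcal/mol, the formyl member being the lower. From the gas phase to the conductor-like model of toluene the hydroxymethyl member's barrier moves by +0.9 kcal/mol and the formyl member's by +1.1 kcal/mol; taken as the formyl member's barrier less the hydroxymethyl member's, the gap is -2.1 kcal/mol in the gas phase and -1.9 kcal/mol in the conductor-like model of toluene, a move of 0.2 kcal/mol. For the 416 pairs counted in this class, which 385 reactions make up, by size, the median move is 1.0 kcal/mol for a barrier and 0.1 kcal/mol for a gap, and eight gaps of ten move by 0.2 kcal/mol or less; taken over the 71 pairs whose gap is called in the gas phase: the same order in the conductor-like model of toluene in 58, the other order in none, too close to call in 13; this pair is among those counted. For a further pair of this class, take the gap in the gas phase as the estimate of the gap in the conductor-like model of toluene, usually to within 0.2 kcal/mol; against a gap's 0.1 kcal/mol, a barrier's own median move is 1.0 kcal/mol: twice as much or more; none of these numbers says how accurate the continuum model is. With 0.2 kcal/mol, the move of this pair's gap lies within the allowance of 0.2 kcal/mol; and the order stands: the lower barrier is the formyl member's in the gas phase and in the conductor-like model of toluene.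

How often such an estimate holds was counted on some computed cases of the class; for further cases it may hold less often.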